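`C[C:7](=[O:9])[C:4](C)(C)[CH2:2][CH3:1]`

C4 is a quaternary carbon: it carries two methyl groups, the acetyl group through C7 and the ethyl group through C2, and the reaction to work through is `C[C:7](=[O:9])[C:4](C)(C)[CH2:2][CH3:1]>>[CH2:1]=[CH2:2].C[C:7]([OH:9])=[C:4](C)C`. The class of this step gathers steps that start from one molecule, drawn from two public data sets and recomputed alike, in each of which, as here, a hydrogen-oxygen bond forms, a carbon-carbon bond breaks, a carbon-hydrogen bond breaks, two carbon-carbon single bonds become double bonds and a carbon-oxygen double bond becomes a single bond. The sorting looks at the changing bonds and at which of them share an atom, at nothing beyond in the molecule; the members hold up to 10 non-hydrogen atoms. The starting molecule is a ketone: C7 is its carbonyl carbon, bonded to O9, C4 and a methyl group. C2 is the methylene carbon of the ethyl group, and C1 is the terminal methyl carbon, with H1 as one of its three hydrogens. H1-C1 breaks and O9-H1 forms. C4-C2 breaks, which cuts the ethyl group off C4. At the saddle point the reacting atoms form a ring of six atoms: H1, O9, C7, C4, C2 and C1. Two molecules leave the step. C2-C1 rises to a double bond, giving ethene, `[CH2:1]=[CH2:2]`. The other product is the enol `C[C:4](C)=[C:7](C)[OH:9]`: C7-C4 rises to a double bond and C7-O9 drops to a single bond, and O9 now bears the former H1 as a hydroxyl group. Both barriers are electronic energies in the gas phase, counted from the minimum at the reactant end of the path, on geometries from B3LYP-D3(BJ)/def2-SVP. 55.9 kcal/mol at B3LYP/def2-SVP, 55.0 kcal/mol at B3LYP-D3(BJ)/def2-SVP: this step's barrier moves by -0.9 kcal/mol between the two. The 32 steps of its class computed alike show -0.8 kcal/mol in the median for that change, eight of ten between -1.2 kcal/mol and -0.2 kcal/mol: this step lies inside that span. The barrier at B3LYP-D3(BJ)/def2-SVP of a next step computed alike is estimated by its barrier at B3LYP/def2-SVP with the class's median added, give or take 0.6 kcal/mol: in the class itself that held for eight of ten or more of the steps. Taken as it is, this step's barrier at B3LYP/def2-SVP misses the one at B3LYP-D3(BJ)/def2-SVP by 0.9 kcal/mol; with the median added the sum reads 55.1 kcal/mol and misses by 0.1 kcal/mol: within the allowance. This step is one of the 32 steps counted.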